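`c1ccc2n(n1)c(cn2)C#[C:2][C@@H:6]1[CH2:3][CH2:9][CH2:4][N:1]([C:7](=O)[NH:5]c2ccc(c(c2)C(F)(F)F)CN2CCN(CC2)C)[CH2:8]1`

Take the rings first. A piperazine ring bearing a methyl group is tied by a methylene bridge to a benzene ring, which also bears a trifluoromethyl group. From that benzene ring the nitrogen N5 leads to the urea carbon C7, and C7 is bonded to N1 of a piperidine ring. At C6 of the piperidine an alkyne begins at C2 and runs on to a fused pair of rings, an imidazole sharing a bond with a pyridazine. Here is the whole molecule: `c1ccc2n(n1)c(cn2)C#[C:2][C@@H:6]1[CH2:3][CH2:9][CH2:4][N:1]([C:7](=O)[NH:5]c2ccc(c(c2)C(F)(F)F)CN2CCN(CC2)C)[CH2:8]1`. Walk round from N1 through C4, C9, C3, C6 and C8 and back to N1, and you have traced the moving part, the piperidine ring itself. The motion is a piperidine ring leaving its chair. Which chair do you start from? The chair is the one in which C2 on C6 is equatorial. OrbMol v2 (a neural network potential) supplied the coordinates and energies.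

The forecaster, with only the drawing in hand, took the familiar cost of leaving a chair as the baseline and pictured a half-chair-like crest, with adjacent torsions around C9, C3 and C6 forced towards eclipsing, before a drop into a shallow twist-boat basin. The urea at N1 seemed to matter twice: N1 was held nearly planar by delocalisation into C7, which prepaid part of the distortion, yet the partial double bond kept C4 and C8 near the urea plane while the ring twisted, so the gain was judged modest. N5, outside the ring, was taken for a spectator. The alkyne on C6 looked slim and linear, able to sit roughly isoclinal in the twist-boat, so losing its starting position was thought to cost very little. Its rod shape also seemed to avoid the urea oxygen and nitrogen near C8. The distant trifluoromethyl aryl, methylpiperazine and fused heteroaryl groups were thought to add almost nothing in the gas phase. From these reasons the forecaster wrote down one figure for the barrier and one for the twist-boat above the chair.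

What did the calculation find? From the chair the ring goes over to a twist-boat. How far does the ring pucker along the way? The total pucker of the ring is 0.56 Å in the chair, 0.61 Å in the transition state and 0.76 Å in the twist-boat. The scale is gas-phase electronic energy, from the starting form. The chair faces a 6.2 kcal/mol barrier. The path was followed from a single starting conformer. The guess for the barrier, 10.0 kcal/mol, was 3.8 kcal/mol too high. The step ends 2.1 kcal/mol below its start. The twist-boat faces a barrier of 8.3 kcal/mol for the way back. On the end minus the start the forecaster said 4.5 kcal/mol, which is 6.6 kcal/mol too high. The opposite chair lies beyond this step and was left out. What happens at N1? The total of the bond angles around N1 goes from about 360° in the chair to 360° at the transition state and to about 355° in the twist-boat. The departure from flat about C7-N1 measures about 5° in the transition structure. The potential aims to copy ωB97M-V with def2-TZVPD.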